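The methylseleno member: `C/[N+:7]([CH2-:4])=[CH:3]/C.C[Se][CH:5]=[CH2:9]>>C[Se][C@@H:5]1[C@@H:3](C)[N:7](C)[CH2:4][CH2:9]1`. The methoxy member: `C/[N+:7]([CH2-:4])=[CH:3]/C.CO[CH:5]=[CH2:9]>>CO[C@H:5]1[C@H:3](C)[N:7](C)[CH2:4][CH2:9]1`. The pair shown is made of two reactions of a single class: each time, from left to right as drawn, a 1,3-dipolar cycloaddition of an azomethine ylide to an alkene.

A single group is changed between the two structures: the methylseleno member carries a methylseleno group where the methoxy member carries a methoxy group. The left-hand side of each reaction holds two molecules: the ylide, with C3 double-bonded to N7, a formal positive charge on N7 and a formal negative charge on C4; and the alkene, with C5 double-bonded to C9. The right-hand side holds one uncharged molecule, a five-membered ring of C3, N7, C4, C9 and C5. Its new bonds are C3-C5 and C4-C9. C3-N7 drops to a single bond, as does C5-C9; no bond between labelled atoms is lost. The changed group sits directly on C5, an atom whose bonds change: on the left-hand side at one end of the double bond, on the right-hand side on the ring carbon bonded to C3 and C9.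

A difference of 1.0 kcal/mol or less is too close to call; above that, the lower reaction energy is the more negative or less positive one; neither the kind of energy nor the medium changes: each number is an electronic reaction energy in the gas phase; the four numbers rest on the structures optimised at B3LYP-D3(BJ)/def2-SVP; either member's reaction energy is a difference between the separate, relaxed molecules of the two sides: right-hand side less left-hand side. The methylseleno member's reaction energy at B3LYP-D3(BJ)/def2-SVP amounts to -66.7 kcal/mol, the methoxy member's to -63.3 kcal/mol, so that the methylseleno member lies 3.4 kcal/mol lower. For the reaction energy at ωB97M-V/def2-TZVP the calculation returns -71.7 kcal/mol for the methylseleno member and -68.4 kcal/mol for the methoxy member, so that the methylseleno member lies 3.3 kcal/mol lower. Run the methoxy member's reaction forwards and the methylseleno member's backwards, on paper: the energy of that exchange is the methoxy member's reaction energy less the methylseleno member's. From B3LYP-D3(BJ)/def2-SVP to ωB97M-V/def2-TZVP, -5.0 kcal/mol is the shift of the methylseleno member's reaction energy and -5.1 kcal/mol that of the methoxy member's; that takes the difference from +3.4 kcal/mol to +3.3 kcal/mol: a change of 0.1 kcal/mol. For 603 counted pairs from 487 reactions of the class, 0.8 kcal/mol is the median size of a difference's change, 6.5 kcal/mol that of a reaction energy's shift; in eight pairs out of ten the change is 1.4 kcal/mol or less; 488 pairs can be ranked at B3LYP-D3(BJ)/def2-SVP, and at ωB97M-V/def2-TZVP the ranking is unchanged in 442, reversed in 2 and lost, as too close, in 44; this pair was itself counted for the class. For a pair of the class that was not counted, take the difference at ωB97M-V/def2-TZVP to be its value at B3LYP-D3(BJ)/def2-SVP: within 1.4 kcal/mol of that value eight times out of ten; the ranking is kept in 442 of 488 ranked pairs; single reaction energies are shifted at least twice as much, 6.5 kcal/mol against 0.8 kcal/mol in the median; whether either level is right in itself, these counts do not say. This pair: a change of 0.1 kcal/mol in the difference, within the 1.4 kcal/mol that covers eight pairs in ten; at B3LYP-D3(BJ)/def2-SVP as at ωB97M-V/def2-TZVP, the lower reaction energy belongs to the methylseleno member.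

How often such an estimate holds was counted on some computed cases of the class; for further cases it may hold less often.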